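The bonds to be made and broken can be read off the atom labels of the reaction as drawn: `CC(C)(C)[C:3]#[N+:7][N-:4]C.[CH:2]#[CH:1]>>CC(C)(C)[c:3]1[n:7][n:4](C)[cH:1][cH:2]1`. As drawn, from left to right, this step is a 1,3-dipolar cycloaddition of a nitrile imine to an alkyne. Two bonds have to be made, C3-C2 and N4-C1, and none of the drawn bonds is broken outright. The two drawn triple bonds, C3-N7 and C2-C1, stay as links between the same atoms, and each of them ends up as a bond of a ring. The nitrile imine is `C[N-:4][N+:7]#[C:3]C(C)(C)C`, an open chain of three reacting atoms: C3, N7 and N4. C3 carries a tert-butyl group and is joined to N7 by a triple bond. N7 carries the formal positive charge and has no substituent of its own; its other neighbour is N4. N4 carries the formal negative charge and a methyl group. The alkyne is `[CH:2]#[CH:1]`, acetylene itself, with one hydrogen each on C1 and C2 and nothing else on either carbon. The two ends of the chain are the atoms that take up the new bonds: C3, the end with the tert-butyl group, joins C2, and N4, the end with the methyl group, joins C1. Both alkyne carbons carry the same substituent, so swapping the labels C1 and C2 gives the same molecule. The chain brings three ring atoms and the alkyne brings two. The product is `C[n:4]1[cH:1][cH:2][c:3](C(C)(C)C)[n:7]1`, a neutral pyrazole with a new five-membered ring of C3, N7, N4, C1 and C2, in which C3 keeps its tert-butyl group, N4 its methyl group, and C1 and C2 one hydrogen each. Gas phase, electronic energies, barriers from the separated molecules; the geometries come from B3LYP-D3(BJ)/def2-SVP. This step's barrier is 8.2 kcal/mol at B3LYP/def2-SVP and 3.0 kcal/mol at B3LYP-D3(BJ)/def2-SVP: it moves by -5.2 kcal/mol. For that change the class's median is -5.8 kcal/mol over 103 steps computed alike; eight of ten lie between -7.5 kcal/mol and -4.8 kcal/mol; this step lies inside that span. For a next step of this class computed alike: add the class's median to the barrier at B3LYP/def2-SVP and allow for 1.7 kcal/mol: so near the sum came to the barrier at B3LYP-D3(BJ)/def2-SVP in eight of ten or more of these steps. Tried on this step: 2.4 kcal/mol expected, 3.0 kcal/mol found at B3LYP-D3(BJ)/def2-SVP: off by 0.6 kcal/mol, inside the allowance.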